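`CC(C)O[C@@H:4]1[C:2](C)=[CH:8][S:3]1>>CC(C)O/[CH:4]=[C:2](\C)[CH:8]=[S:3]`

`C[C:2]1=[CH:8][S:3][C@H:4]1c1cccnc1>>C/[C:2]([CH:8]=[S:3])=[CH:4]\c1cccnc1`

Read from left to right, both reactions drawn here are of one class: each is a four-electron ring opening of a 2H-thiete.

The isopropoxy member and the 3-pyridyl member share one ring: four atoms, one sulfur and three carbons, with one carbon-carbon double bond in it. In both reactants that double bond joins C2 and C8; C2 bears a methyl group and C8 bears one hydrogen. S3 links C8 to C4, and C4, the saturated ring carbon, is bonded to C2, to S3, to one hydrogen and to one further group. In both reactions S3-C4 breaks and the ring opens; no new connection forms between atoms. In the same step S3-C8 rises to a double bond, C2-C4 rises to a double bond, and C8-C2 drops to a single bond. The one group that is changed stands on C4, an atom that loses a bond. In the isopropoxy member it is an isopropoxy group, bound to C4 through its oxygen; in the 3-pyridyl member it is a 3-pyridyl group, bound to C4 through a carbon of its ring. Each product is an open chain with S3 at one end, the methyl group on C2 and the changed group on C4.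

Both kinds of energy are asked on one set of geometries, optimised at B3LYP-D3(BJ)/def2-SVP, with the harmonic frequencies from there; all barriers here come from one level, B3LYP-D3(BJ)/def2-SVP, in the gas phase; the two barriers have one kind of zero: the reactant at its lowest located minimum; gaps of 1.0 kcal/mol or less are left uncalled; zero-point-corrected means that the zero-point energy of the harmonic vibrations is added to the electronic energy. In electronic energy the calculation gives 8.8 kcal/mol for the isopropoxy member and 19.2 kcal/mol for the 3-pyridyl member; the isopropoxy member's is the lower by 10.4 kcal/mol. In the zero-point-corrected energy one finds a barrier of 8.2 kcal/mol for the isopropoxy member and of 18.3 kcal/mol for the 3-pyridyl member; the gap is 10.1 kcal/mol, and the lower barrier is the isopropoxy member's. From electronic energy to the zero-point-corrected energy the isopropoxy member's barrier moves by -0.6 kcal/mol and the 3-pyridyl member's by -0.9 kcal/mol; with its sign, as the 3-pyridyl member's barrier less the isopropoxy member's, the gap reads +10.4 kcal/mol and then +10.1 kcal/mol: a move of 0.3 kcal/mol. With 54 pairs of 45 reactions of this class counted, by size, the median move is 0.9 kcal/mol for a barrier and 0.1 kcal/mol for a gap, and eight gaps of ten move by 0.4 kcal/mol or less; among the 37 pairs with a called gap in electronic energy the order is the same in the zero-point-corrected energy for 37, the other way round for none and too close to call for none; this pair is among those counted. When a further pair of the class is taken up, what the gap is in electronic energy serves as the estimate in the zero-point-corrected energy, and 0.4 kcal/mol is what eight of ten keep within; against a gap's 0.1 kcal/mol, a barrier's own median move is 0.9 kcal/mol: twice as much or more; none of these numbers says how accurate the harmonic treatment is. For this pair the gap's move is 0.3 kcal/mol: within the 0.4 kcal/mol of eight in ten; and the order stands: the lower barrier is the isopropoxy member's in electronic energy and in the zero-point-corrected energy.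

How often such an estimate holds was counted on some computed cases of the class; for further cases it may hold less often.

Outside that comparison, on the same geometries, the more reliable ωB97M-V/def2-TZVP gives electronic barriers of 14.4 kcal/mol for the isopropoxy member and 26.5 kcal/mol for the 3-pyridyl member.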